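The two starting molecules carry their reacting atoms in quite different surroundings. In `CC[C:8]#[N+:6][CH2-:9]` the ethyl group sits on C8, which is triply bonded to N6. N6 bears the formal positive charge and is joined to C9, a methylene end with the formal negative charge. In `O=C1OC[CH:2]=[CH:5]1` the carbons C2 and C5 share a double bond. C5 is bonded to the carbonyl carbon of the ester group, while C2 is bonded to the ring methylene, and that methylene carries the ring oxygen. This second molecule is a five-membered ring, closed through its ester group.

Each end of the chain can meet either alkene carbon, and this is the fork. Path 1 is drawn as `CC[C:8]#[N+:6][CH2-:9].O=C1OC[CH:2]=[CH:5]1>>CC[C:8]1=[N:6][CH2:9][C@H:2]2COC(=O)[C@@H:5]12`. On this path C8-C5 and C9-C2 form. Its product is `CCC1=NC[C@H]2COC(=O)[C@@H]12`. Path 2 is drawn as `CC[C:8]#[N+:6][CH2-:9].O=C1OC[CH:2]=[CH:5]1>>CC[C:8]1=[N:6][CH2:9][C@H:5]2C(=O)OC[C@@H:2]12`. On this path C8-C2 and C9-C5 form. Its product is `CC[C:8]1=[N:6][CH2:9][C@H:5]2C(=O)OC[C@@H:2]12`. On each path C5-C2 drops to a single bond, C8-N6 drops from a triple to a double bond, and a new ring through C8, N6, C9, C2 and C5 is fused to the old one along the carbons C2 and C5. The two products differ in which end of the chain is bonded to C5, the carbon next to the ester carbonyl: C8 on path 1, C9 on path 2.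

From the structures the forecaster reasoned that C9 would be the nucleophilic end and C8 the electrophilic end. It reasoned that the ester group should polarise the double bond and leave C2 as the electron-poor carbon. Path 1 would then pair C9 with C2 and C8 with C5, which the forecaster judged a match on both partners. Path 2 would reverse both pairings, and the forecaster thought that this mismatch would dominate. The forecaster expected that path 1 would have the lower barrier.

Unless something else is named, an energy here is an electronic energy at ωB97M-V/def2-TZVP on geometries from B3LYP-D3(BJ)/def2-SVP in the gas phase and a barrier is counted from the separated molecules. The blind forecast that path 1 would have the lower barrier does not hold: the barrier in electronic energy above the separated molecules at ωB97M-V/def2-TZVP//B3LYP-D3(BJ)/def2-SVP in the gas phase on path 1, 0.5 kcal/mol, and that on path 2, 0.6 kcal/mol, are about the same.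

The transition states come next, with their two new bonds on each path. By bond order is meant the Wiberg bond order in the IAO basis, at B3LYP-D3(BJ)/def2-SVP. On path 1 the calculation finds that C8-C5 stands at 18% of its change in bond order at the transition state of path 1, and C9-C2 stands at 25% of its change in bond order. Path 2 has the other pairing: C8-C2 stands at 27% of its change in bond order at the transition state of path 2, and C9-C5 stands at 18% of its change in bond order.

For the two barriers side by side, the barrier in electronic energy above the separated molecules at ωB97M-V/def2-TZVP//B3LYP-D3(BJ)/def2-SVP in the gas phase of path 2 and that of path 1 lie 0.1 kcal/mol apart, which counts as about the same. Path 1 and path 2 lie too close to name a winner.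

The two saddle points can then be set beside each other, one question at a time. On progress, the mean share of their change in bond order that the two forming bonds have made at the transition state of path 1, 21%, and that at the transition state of path 2, 22%, are about the same. The transition state is early in both paths. A further measure is the synchronicity: the synchronicity at the transition state of path 2, 0.79, is smaller than that at the transition state of path 1, 0.85. At the product side, the reaction energy in electronic energy between the separate, relaxed molecules of the two sides at ωB97M-V/def2-TZVP//B3LYP-D3(BJ)/def2-SVP in the gas phase on path 1, -76.3 kcal/mol, and that on path 2, -76.2 kcal/mol, are about the same. Back at the barriers, the barrier in electronic energy above the separated molecules at B3LYP-D3(BJ)/def2-SVP in the gas phase on path 1, -3.1 kcal/mol, and that on path 2, -2.6 kcal/mol, are about the same.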